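I start with the bonds that change in `[H]/N=[C:1](/C(=C)C)[CH2:8][C:7](=O)[NH2:6]>>O=[C:7]=[CH2:8].[H]/N=[C:1](/C(=C)C)[NH2:6]`. C1-N6 has to form. C8-C1 has to break, and C7-N6 has to break too. That makes one new bond and two lost ones. C8-C7 rises to a double bond.

Now I read the atoms. C1 carries the imine nitrogen with its hydrogen, the isopropenyl group and the methylene carbon C8. C8 is joined to C7, and C7 bears the oxygen and the amide nitrogen N6. So N6 changes partner: it leaves C7 and ends on C1. One molecule goes in and two come out. C7 and C8 leave as a small molecule with the oxygen. C1 keeps its imine nitrogen and its isopropenyl group, and gains N6.

At the saddle point the reacting atoms form a ring of four atoms: C1, C8, C7 and N6. That saddle point and the minima on both sides were optimised at B3LYP-D3(BJ)/def2-SVP in gas phase. Every other level here is a single point on those structures. I have three such levels to look at. What does going to each one do to the barrier? How high is the barrier at each?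

I fix my convention now: barriers are counted from the minimum at the reactant end of the path; unless something else is named they are given in electronic energy, in the gas phase, at B3LYP-D3(BJ)/def2-SVP.

I begin with the level that keeps the basis set of the geometry's own level. Going from B3LYP-D3(BJ)/def2-SVP to B3LYP/def2-SVP//B3LYP-D3(BJ)/def2-SVP, in electronic energy in the gas phase, raises the barrier, counted from the minimum at the reactant end of the path, by 1.5 kcal/mol. Now I change functional and basis set at once. Going from B3LYP-D3(BJ)/def2-SVP to M06-2X/def2-TZVP//B3LYP-D3(BJ)/def2-SVP, in electronic energy in the gas phase, raises the barrier, counted from the minimum at the reactant end of the path, by 3.9 kcal/mol. One more functional remains, on that same new basis set. Going from B3LYP-D3(BJ)/def2-SVP to ωB97M-V/def2-TZVP//B3LYP-D3(BJ)/def2-SVP, in electronic energy in the gas phase, raises the barrier, counted from the minimum at the reactant end of the path, by 4.8 kcal/mol.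

Those are the shifts. Now I want the barriers themselves, in the same order, beginning at the geometry's own level. The step has a barrier in electronic energy above the minimum at the reactant end of the path at B3LYP-D3(BJ)/def2-SVP in the gas phase that comes to 78.5 kcal/mol. Next comes a barrier in electronic energy above the minimum at the reactant end of the path at B3LYP/def2-SVP//B3LYP-D3(BJ)/def2-SVP in the gas phase that comes to 80.1 kcal/mol. The calculation gives a barrier in electronic energy above the minimum at the reactant end of the path at M06-2X/def2-TZVP//B3LYP-D3(BJ)/def2-SVP in the gas phase that comes to 82.4 kcal/mol. I close the row with a barrier in electronic energy above the minimum at the reactant end of the path at ωB97M-V/def2-TZVP//B3LYP-D3(BJ)/def2-SVP in the gas phase that comes to 83.3 kcal/mol.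

One question is left: how do the two ends of the path stand to each other? I keep the same order of levels. The step carries a reaction energy in electronic energy between the minima at the two ends of the path at B3LYP-D3(BJ)/def2-SVP in the gas phase that comes to 30.8 kcal/mol. Next comes a reaction energy in electronic energy between the minima at the two ends of the path at B3LYP/def2-SVP//B3LYP-D3(BJ)/def2-SVP in the gas phase that comes to 29.3 kcal/mol. Then I have a reaction energy in electronic energy between the minima at the two ends of the path at M06-2X/def2-TZVP//B3LYP-D3(BJ)/def2-SVP in the gas phase that comes to 29.8 kcal/mol. I close with a reaction energy in electronic energy between the minima at the two ends of the path at ωB97M-V/def2-TZVP//B3LYP-D3(BJ)/def2-SVP in the gas phase that comes to 30.5 kcal/mol.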